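Which groups sit on or next to the reacting atoms? The whole step as drawn is `[CH:3]#[N+:2][NH-:4].O=C1C=CC(=O)N1C[CH:7]=[CH2:1]>>O=C1C=CC(=O)N1C[C@@H:7]1[CH:3]=[N:2][NH:4][CH2:1]1`.

The step drawn here, read from left to right, is a 1,3-dipolar cycloaddition of a nitrile imine to an alkene.

What is the nitrile imine? It is the small molecule `[CH:3]#[N+:2][NH-:4]`, a chain of three heavy atoms. C3 is a carbon end with one hydrogen, joined by a triple bond to N2, which carries the formal positive charge. N2 is joined by a single bond to N4, which carries one hydrogen and the formal negative charge. Both ends of the chain bear hydrogen and no other substituent.

What is the alkene? It is `O=C1C=CC(=O)N1C[CH:7]=[CH2:1]`. Its reacting double bond, C7-C1, lies at the end of a three-carbon side chain. C1 is a terminal methylene end with two hydrogens. C7 carries one hydrogen and a methylene group, and that methylene group links it to the nitrogen of a five-membered cyclic imide. Two carbonyl groups flank that nitrogen, and the imide ring has a carbon-carbon double bond of its own. This ring double bond and both carbonyl groups stand unchanged in the product as drawn.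

Which bonds change? Two bonds form. C3-C7 joins the carbon end of the nitrile imine to the inner alkene carbon, and N4-C1 joins its nitrogen end to the terminal alkene carbon. C3-N2 drops to a double bond. C7-C1 drops to a single bond.

What is new in the product? The product `O=C1C=CC(=O)N1C[C@@H:7]1[CH:3]=[N:2][NH:4][CH2:1]1` has a new five-membered ring of C7, C3, N2, N4 and C1, and it carries no formal charge. C3 bears its hydrogen and a double bond to N2. N4 bears its hydrogen and a single bond to C1, now a ring methylene. C7 bears its hydrogen and the side chain to the imide, and it is drawn as a stereocentre of one configuration.

In this class two molecules meet at the saddle point; level, geometries and harmonic frequencies: B3LYP-D3(BJ)/def2-SVP; ideal gases, 298.15 K, 1 atm each; barriers count from the separated molecules. The Gibbs free energy of activation is the electronic barrier plus the changes in zero-point energy and thermal enthalpy, plus the entropy term, which is minus the temperature times the change in entropy. The barrier goes from 2.6 kcal/mol in electronic energy to 16.2 kcal/mol in free energy: by +13.6 kcal/mol. By itself the entropy term is +12.7 kcal/mol: two molecules that moved freely are one unit at the saddle point, and that motion is now vibration. 176 reactions of the class are counted: their median correction is +13.2 kcal/mol, and four of five run from +12.5 kcal/mol to +14.3 kcal/mol; here it lies inside that range. Among these reactions a correction of +13.2 kcal/mol brought the electronic barrier to the one in free energy, within a margin of 1.1 kcal/mol, in at least four cases in five. This reaction's own sum, 15.8 kcal/mol, misses the computed 16.2 kcal/mol by 0.4 kcal/mol: inside the margin.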